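`C[c:1]1[n:6][n:3][n:2](-c2ccc(OC(F)(F)F)cc2)[n:4]1`

A: Start with the tetrazole as drawn. It is a five-membered ring of C1, N6, N3, N2 and N4. C1 carries a methyl group, and N2 carries a para-trifluoromethoxyphenyl ring. N4 lies between those two substituted atoms.

B: Then show me the step.

A: `C[c:1]1[n:6][n:3][n:2](-c2ccc(OC(F)(F)F)cc2)[n:4]1>>C[C:1]#[N+:4][N-:2]c1ccc(OC(F)(F)F)cc1.[N:6]#[N:3]`

B: So C1-N6 and N2-N3 break, and N3 and N6 leave as dinitrogen. The chain C1, N4, N2 stays behind with both substituents. What is the class?

A: The step drawn here, read from left to right, is a loss of dinitrogen from a 2,5-disubstituted tetrazole to a nitrile imine.

B: What would one expect from the structures alone?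

A: The forecaster reasoned that the cost would come from giving up the stabilisation of the ring and from forming a reactive dipole. The forecaster thought the methyl group on C1 would offer weak support. It reasoned that the aryl group on N2 would help, since negative charge on N2 could spread into that ring. Formation of dinitrogen should win back much of the energy. The forecaster expected the reaction to be clearly uphill in electronic energy, because the product would be a reactive dipole.

B: Which number do we call the barrier?

A: Barriers are counted from the minimum at the reactant end of the path; unless something else is named they are given in electronic energy, in the gas phase, at ωB97M-V/def2-TZVP//B3LYP-D3(BJ)/def2-SVP. On that footing the step faces a barrier in electronic energy above the minimum at the reactant end of the path at ωB97M-V/def2-TZVP//B3LYP-D3(BJ)/def2-SVP in the gas phase that comes to 45.8 kcal/mol. The blind forecast of 44.0 kcal/mol for the barrier in electronic energy above the minimum at the reactant end of the path at ωB97M-V/def2-TZVP//B3LYP-D3(BJ)/def2-SVP in the gas phase was 1.8 kcal/mol too low, which counts as a hit.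

B: What happens once zero-point energy enters?

A: The step then shows a barrier in electronic energy with zero-point energy above the minimum at the reactant end of the path at ωB97M-V/def2-TZVP//B3LYP-D3(BJ)/def2-SVP in the gas phase that comes to 42.3 kcal/mol. Enthalpy brings a barrier in enthalpy above the minimum at the reactant end of the path at ωB97M-V/def2-TZVP//B3LYP-D3(BJ)/def2-SVP in the gas phase that comes to 42.9 kcal/mol.

B: And the free energy?

A: The free energy of activation is the Gibbs energy difference between the saddle point and the reactant minimum, the quantity that enters a rate constant. Here the saddle point stands at a barrier in free energy (harmonic, 1 atm) above the minimum at the reactant end of the path at ωB97M-V/def2-TZVP//B3LYP-D3(BJ)/def2-SVP in the gas phase that comes to 41.9 kcal/mol. Seen from the geometry level, going from electronic energy to free energy (harmonic, 1 atm) at B3LYP-D3(BJ)/def2-SVP in the gas phase lowers the barrier, counted from the minimum at the reactant end of the path, by 3.9 kcal/mol.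

B: How do the low modes and the standard state enter?

A: Treating the low modes by Grimme's scheme gives a barrier in free energy (low modes after Grimme, 1 atm) above the minimum at the reactant end of the path at ωB97M-V/def2-TZVP//B3LYP-D3(BJ)/def2-SVP in the gas phase that comes to 41.8 kcal/mol. Changing the standard state gives a barrier in free energy (harmonic, 1 M) above the minimum at the reactant end of the path at ωB97M-V/def2-TZVP//B3LYP-D3(BJ)/def2-SVP in the gas phase that comes to 41.9 kcal/mol. With both in place the step shows a barrier in free energy (low modes after Grimme, 1 M) above the minimum at the reactant end of the path at ωB97M-V/def2-TZVP//B3LYP-D3(BJ)/def2-SVP in the gas phase that comes to 41.8 kcal/mol.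

B: Where does the step lead?

A: The geometry level gives a reaction energy of 17.4 kcal/mol in electronic energy between the minima at the two ends of the path at B3LYP-D3(BJ)/def2-SVP in the gas phase. The step ends on a reaction energy of 19.2 kcal/mol in electronic energy between the minima at the two ends of the path at ωB97M-V/def2-TZVP//B3LYP-D3(BJ)/def2-SVP in the gas phase. The blind forecast of 18.0 kcal/mol for the reaction energy in electronic energy between the minima at the two ends of the path at ωB97M-V/def2-TZVP//B3LYP-D3(BJ)/def2-SVP in the gas phase was 1.2 kcal/mol too low, which counts as a hit.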